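The first thought on seeing this pair of structures would be of one cyclic shift of electrons around a ring, with no intermediate on the way. The pair is `CC(C)[C:7]([O:5][CH2:8][C:9]#[CH:3])=[CH2:1]>>CC(C)[C:7](=[O:5])[CH2:1][CH:3]=[C:9]=[CH2:8]`. As drawn, from left to right, this step is a propargyl Claisen-type [3,3]-sigmatropic rearrangement to an allene.

In the reactant, O5 links C8 to C7. C7 carries the isopropyl group and a double bond to the methylene carbon C1, and C8 is a methylene carbon attached to the alkyne carbons C9 and C3. Reading across the arrow, C1-C3 forms and O5-C8 breaks. C7-O5 rises to a double bond, C1-C7 drops to a single bond, and C8-C9 rises to a double bond. C9-C3 is a triple bond on the left and a double bond on the right, so C3, C9 and C8 make up the allene, and C7 and O5 a carbonyl group. The reacting atoms C1, C7, O5, C8, C9 and C3 make a ring of six atoms.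

The forecaster reasoned that the alkyne end would be a reluctant partner, since bonding at a linear carbon means bending toward the allene shape. It reasoned that the partial loss of the alkyne pi bond should be offset by the strong new carbonyl bond. The forecaster expected a barrier a little above that of a plain allyl rearrangement of the same kind, and it guessed a figure for that barrier. For the saddle point the forecaster guessed one distance for the forming C1-C3 and one for the stretching O5-C8. The forecaster judged that both partial bonds would be roughly midway. It reasoned that a moderately exothermic step should have a central transition state.

The calculation locates a saddle point with a single imaginary frequency of 500i cm-1. The path runs in one stage.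

Take the new carbon-carbon bond. The path ends with a C1-C3 distance of 1.52 Å at the product end of the path, and the optimised saddle point has a C1-C3 distance of 2.08 Å at the transition state. The forecast of 2.25 Å for C1-C3 came out 0.17 Å too long.

On the oxygen side, the ether link starts from an O5-C8 distance of 1.41 Å at the reactant end of the path and stands at an O5-C8 distance of 1.68 Å at the transition state. The forecast of 1.95 Å for O5-C8 came out 0.27 Å too long.

Across the saddle point both bonds move: C1-C3 makes up 58% of the stretching of the two forming and breaking bonds in the imaginary mode, and O5-C8 makes up 42% of the stretching of the two forming and breaking bonds in the imaginary mode.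

How far have the bonds come? Here charges are IAO charges and bond orders are Wiberg bond orders in the IAO basis, at B3LYP-D3(BJ)/def2-SVP. The saddle point has a bond order of 0.40 for C1-C3 at the transition state and a bond order of 0.62 for O5-C8. Toward the carbonyl end it has a bond order of 1.28 for C7-O5 and a bond order of 1.46 for C1-C7. On the allene side it has a bond order of 1.29 for C8-C9 and a bond order of 2.40 for C9-C3. Oxygen starts with -0.33 e on O5 at the reactant end of the path and has -0.39 e on O5 at the transition state at the saddle point. The methylene end starts with -0.41 e on C1 at the reactant end of the path and has -0.32 e on C1 at the transition state there. C1-C3 has made 40% of its change in bond order, and O5-C8 has made 34% of its change in bond order. The two forming and breaking bonds have made 37% of their change in bond order on average. The blind forecast that the transition state would be central does not hold: the transition state is early.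

That leaves the energy. What follows is electronic energy at ωB97M-V/def2-TZVP on geometries from B3LYP-D3(BJ)/def2-SVP in the gas phase wherever nothing else is named, with each barrier counted from the reactant at its lowest located minimum. For the overall step the calculation gives a -24.4 kcal/mol reaction energy in electronic energy between the separate, relaxed molecules of the two sides at ωB97M-V/def2-TZVP//B3LYP-D3(BJ)/def2-SVP in the gas phase.

A chemist choosing a reaction medium will look at the continuum runs. Going from the gas phase to the SMD (solvation model based on density) continuum model of toluene at B3LYP-D3(BJ)/def2-SVP, in electronic energy, moves the barrier, counted from the reactant at its lowest located minimum, by 0.9 kcal/mol, which counts as about the same. Going from the gas phase to the SMD (solvation model based on density) continuum model of acetonitrile at B3LYP-D3(BJ)/def2-SVP, in electronic energy, moves the barrier, counted from the reactant at its lowest located minimum, by 0.7 kcal/mol, which counts as about the same.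

Now the barrier itself. On the geometries optimised at B3LYP-D3(BJ)/def2-SVP, the saddle point's and those of the minima on both sides, the barrier in electronic energy above the reactant at its lowest located minimum in the gas phase comes to 26.9 kcal/mol at B3LYP-D3(BJ)/def2-SVP, 30.3 kcal/mol at M06-2X/6-31G(d), 32.2 kcal/mol at M06-2X/def2-TZVP, 27.1 kcal/mol at PBE0-D3(BJ)/def2-SVP and 31.1 kcal/mol at ωB97M-V/def2-TZVP. The blind forecast of 29.0 kcal/mol for the barrier in electronic energy above the reactant at its lowest located minimum at ωB97M-V/def2-TZVP//B3LYP-D3(BJ)/def2-SVP in the gas phase came out 2.1 kcal/mol too low.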